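Let us begin with what the forecaster has in front of it: the structures, the bonds that change, the level, the medium and the question being asked. It has no number from the calculation, neither an energy nor a length nor a charge. So we put the reaction on the board exactly as drawn: `C[NH:3][CH:6]=O.[H]/N=[CH:1]\[CH2:7]C>>C[CH2:7][CH:6]=O.[H]/N=[CH:1]\[NH:3]C`. Partner A is `[H]/N=[CH:1]\[CH2:7]C`, which bears C1 and C7, and partner B is `C[NH:3][CH:6]=O`, which bears N3 and C6.

Let us read the drawing slowly. C1 is the imine carbon and carries the imine nitrogen. C7 is a methylene carbon with a methyl group on it. N3 carries a methyl group and a hydrogen, and C6 is the formyl carbon with its oxygen. On the right-hand side C6 keeps its oxygen and C1 keeps its imine nitrogen. C7-C6 forms and C1-N3 forms, while C7-C1 breaks and N3-C6 breaks. The reacting atoms C1, C7, C6 and N3 make up a ring of four atoms at the transition state.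

The forecaster reasoned that this would be a four-center exchange of two sigma bonds. It judged such an exchange to be orbitally forbidden and therefore costly. It expected the imine nitrogen and the formyl oxygen to accept some negative charge, but it judged that help to be mild. It thought that C7 would offer no activation as an unactivated primary alkyl carbon, a description that fits the migrating ethyl group but is wrong for the intact partner A, where C7 is alpha to the imine. It thought that the stabilization of the amide bond N3-C6 would have to be given up. It expected the barrier to come from that forbidden array with its mild polar help. The forecaster reasoned that one carbon-carbon bond would be traded for another and that the two sides would be close to balanced. It concluded that the transition state should be central. It expected the forming C7-C6 bond to be a long partial bond there. It expected N3-C6 to be stretched yet still interacting.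

Now to the calculation. The path has a single stage, and its saddle point carries a single imaginary frequency of 475i cm-1. How high does that saddle point stand? Before any height goes on the board: what follows is electronic energy at ωB97M-V/def2-TZVP on geometries from B3LYP-D3(BJ)/def2-SVP in the gas phase wherever nothing else is named, with each barrier counted from the separated molecules. One entry is a barrier in electronic energy above the separated molecules at B3LYP-D3(BJ)/def2-SVP in the gas phase that comes to 83.1 kcal/mol. The second, the one we carry forward, is a barrier in electronic energy above the separated molecules at ωB97M-V/def2-TZVP//B3LYP-D3(BJ)/def2-SVP in the gas phase that comes to 86.7 kcal/mol. The blind forecast of 63.0 kcal/mol for the barrier in electronic energy above the separated molecules at ωB97M-V/def2-TZVP//B3LYP-D3(BJ)/def2-SVP in the gas phase lies 23.7 kcal/mol under the calculated value. Beside it we write a reaction energy of 8.3 kcal/mol in electronic energy between the separate, relaxed molecules of the two sides at ωB97M-V/def2-TZVP//B3LYP-D3(BJ)/def2-SVP in the gas phase. At this level the reaction lies further uphill than the near balance that the forecaster expected.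

What does the climb look like from the side of the partners? The calculation has 76.1 kcal/mol of electronic energy to distort partner A into its transition-state shape at B3LYP-D3(BJ)/def2-SVP in the gas phase. For the other molecule it has 18.9 kcal/mol of electronic energy to distort partner B into its transition-state shape at B3LYP-D3(BJ)/def2-SVP in the gas phase. Between them stands an electronic interaction energy of -11.8 kcal/mol between the two distorted partners at the transition state at B3LYP-D3(BJ)/def2-SVP in the gas phase.

Now the ring itself, one side at a time. Our next question is the new bond between C7 and C6. On the board we write C7-C6 measuring 1.50 Å at the product end of the path and C7-C6 measuring 2.33 Å at the transition state. The forecast of 2.15 Å for C7-C6 is 0.18 Å shorter than the calculated value. The next question is the bond that breaks between N3 and C6. Here the calculation has N3-C6 measuring 1.36 Å at the reactant end of the path and N3-C6 measuring 1.52 Å at the transition state. The forecast of 1.95 Å for N3-C6 is 0.43 Å longer than the calculated value.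

Two sides of the ring remain: C7-C1 breaks and C1-N3 forms. The optimised structure has C7-C1 measuring 1.50 Å at the reactant end of the path and C7-C1 measuring 2.09 Å at the transition state. On the remaining side we find C1-N3 measuring 1.37 Å at the product end of the path and C1-N3 measuring 1.56 Å at the transition state. How is the motion over the saddle point shared out? Of the stretching of the four forming and breaking bonds in the imaginary mode, C7-C1 makes up 52%, and of the stretching of the four forming and breaking bonds in the imaginary mode, C7-C6 makes up 32%.

Next come the bond orders and the charges: the charges are IAO charges and the bond orders are of Wiberg's kind, in the IAO basis, at B3LYP-D3(BJ)/def2-SVP. We note C7 with a charge of -0.26 e at the reactant end of the path and C7 with a charge of -0.40 e at the transition state. On the nitrogen we note N3 with a charge of -0.33 e at the reactant end of the path and N3 with a charge of -0.15 e at the transition state. Between the molecules, partner A has taken up 0.31 e of charge at the transition state, and partner B has given up 0.31 e of charge at the transition state.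

How far has each bond come? The bond order of C1-N3 at the transition state, 0.77, is larger than that of C7-C6, 0.24, and the bond order of N3-C6 at the transition state, 0.82, is larger than that of C7-C1, 0.44. C1-N3 has made 63% of its change in bond order at the transition state, and C7-C1 has made 57% of its change in bond order. C7-C6 has made 24% of its change in bond order, and N3-C6 has made 36% of its change in bond order. Along the path C7-C6 lags behind C1-N3, and along the path N3-C6 lags behind C7-C1. The four forming and breaking bonds have made 45% of their change in bond order on average at the transition state. The blind forecast that the transition state would be central holds: this is a central transition state.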